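A: In `COC[C:3]#[N+:4][CH-:6][C:8](C#N)=[CH2:1]>>COC[C:3]1=[N:4][CH:6]=[C:8](C#N)[CH2:1]1` the one bond to make is C3-C1, and no bond is drawn as breaking. C3-N4 drops to a double bond. C8-C1 drops to a single bond. C6-C8 rises to a double bond.

B: What does the drawing give at the end?

A: The product `COC[C:3]1=[N:4][CH:6]=[C:8](C#N)[CH2:1]1` has a five-membered ring. The cyano group stands on C8 from start to finish, and C1 is the methylene end of the reactant.

B: And the change between the two reactions?

A: The group on C3. In the reaction above it is methoxymethyl. The other member starts from `[CH2:1]=[C:8](C#N)[CH-:6][N+:4]#[C:3]c1cccc(Cl)c1`, with 3-chlorophenyl on C3. All else is identical.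

B: C3 is one end of the new bond C3-C1, then. The change sits on an atom that gains a bond. C3-N4 also ends on C3, while C6-C8 and C8-C1 touch C3 at neither end. What does the swap do to the barrier? Does it alter the saddle point? Does it alter where the step ends?

A: Take the barrier. For the energies, the level is ωB97M-V/def2-TZVP//B3LYP-D3(BJ)/def2-SVP in the gas phase, the energies are given in electronic energy and a barrier is counted from the minimum at the reactant end of the path, unless something else is named. Comparing the pair, going from the 3-chlorophenyl member to the methoxymethyl member raises the barrier in electronic energy above the minimum at the reactant end of the path at ωB97M-V/def2-TZVP//B3LYP-D3(BJ)/def2-SVP in the gas phase by 1.2 kcal/mol, from 8.7 kcal/mol to 9.9 kcal/mol.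

B: Now the two saddle points. Where does each stand on its path?

A: For the electronic detail, the bond orders are of Wiberg's kind, in the IAO basis and the charges are IAO charges, at B3LYP-D3(BJ)/def2-SVP. On position along the path, the transition state is early in both members.

B: The bond that touches the changed group comes next. How far has C3-C1 come in each member, and what charge sits at its two ends?

A: On that bond, the two members are about the same in the share of its change in bond order that C3-C1 has made, the charge on C3 and the charge on C1, all at the transition state.

B: Where does each path finish, once the ring has closed?

A: At the product end, the reaction energy in electronic energy between the minima at the two ends of the path at ωB97M-V/def2-TZVP//B3LYP-D3(BJ)/def2-SVP in the gas phase for the 3-chlorophenyl member, -53.7 kcal/mol, is lower than that for the methoxymethyl member, -51.4 kcal/mol.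

B: One check remains. What barriers come out of the geometry optimisations themselves?

A: The chlorinated member has a barrier for the 3-chlorophenyl member of 10.7 kcal/mol in electronic energy above the minimum at the reactant end of the path at B3LYP-D3(BJ)/def2-SVP in the gas phase. Beside it stands a barrier for the methoxymethyl member of 11.8 kcal/mol in electronic energy above the minimum at the reactant end of the path at B3LYP-D3(BJ)/def2-SVP in the gas phase.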